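The question is what "the barrier" of this step means when one saddle point can be quoted as several different numbers.

The ring of atoms in which the bonds change can be traced in the reaction as drawn, `Br[C:4]#[N+:5][O-:1].COC[C:9](C(F)F)=[O:8]>>COC[C@@:9]1(C(F)F)[O:1][N:5]=[C:4](Br)[O:8]1`. At the transition state the five reacting atoms are O1, N5 and C4 of `[O-:1][N+:5]#[C:4]Br`, with O8 and C9 of `COC[C:9](=[O:8])C(F)F`. As drawn, from left to right, this step is a 1,3-dipolar cycloaddition of a nitrile oxide to a carbonyl group. C4-O8 and O1-C9 are the two new bonds. O8-C9 drops to a single bond. C4-N5 is drawn triple on the left and double on the right. The formal charges on N5 and O1 are gone in the product, a five-membered ring with bromine on C4. C9 carries the methoxymethyl and difluoromethyl groups.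

Three questions are open. How high does the saddle point stand above the separated molecules? What becomes of that height when the geometries stay as they are and the level of theory changes? Where does the step end?

The height needs a convention before it can be stated: the level is ωB97M-V/def2-TZVP//B3LYP-D3(BJ)/def2-SVP in the gas phase and the energies are given in electronic energy, unless something else is named; a barrier is counted from the separated molecules. On that convention the step has an 8.6 kcal/mol barrier in electronic energy above the separated molecules at ωB97M-V/def2-TZVP//B3LYP-D3(BJ)/def2-SVP in the gas phase.

The second question has its answer in the levels set side by side: with the saddle point and the minima on both sides kept as optimised at B3LYP-D3(BJ)/def2-SVP, the barrier in electronic energy above the separated molecules in the gas phase comes to 6.2 kcal/mol at B3LYP-D3(BJ)/def2-SVP, 9.3 kcal/mol at B3LYP-D3(BJ)/def2-TZVP, 12.0 kcal/mol at M06-2X/def2-TZVP and 8.6 kcal/mol at ωB97M-V/def2-TZVP. Each of these numbers belongs to the same saddle point. Two of them can also be read as shifts from the level of the geometries. Set against B3LYP-D3(BJ)/def2-SVP, B3LYP-D3(BJ)/def2-TZVP//B3LYP-D3(BJ)/def2-SVP raises the barrier, counted from the separated molecules, by 3.1 kcal/mol, both in electronic energy in the gas phase. The other shift concerns a different functional: set against B3LYP-D3(BJ)/def2-SVP, M06-2X/def2-TZVP//B3LYP-D3(BJ)/def2-SVP raises the barrier, counted from the separated molecules, by 5.8 kcal/mol, both in electronic energy in the gas phase.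

The last question concerns the far end of the path. The step shows a reaction energy in electronic energy between the minima at the two ends of the path at B3LYP-D3(BJ)/def2-SVP in the gas phase that comes to -33.1 kcal/mol. It also shows a reaction energy in electronic energy between the minima at the two ends of the path at ωB97M-V/def2-TZVP//B3LYP-D3(BJ)/def2-SVP in the gas phase that comes to -42.3 kcal/mol.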